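What could a forecaster see, and what stayed hidden from it? It could see two structures and which bonds change, and it was told the level and the medium; every computed number stayed out of its sight. The drawn step is `CO/[CH:8]=[CH:1]/[CH:3]=[C:9](/F)[CH3:2]>>CO[CH2:8]/[CH:1]=[CH:3]\[C:9](F)=[CH2:2]`. As drawn, from left to right, this step is a [1,5]-sigmatropic hydrogen shift.

Read from the left, the chain begins at C2, a methyl carbon attached to C9. C9 carries the fluorine and is double-bonded to C3. C3 is joined to C1, and C1 is double-bonded to C8, which carries the methoxy group. On the right, C8 is a saturated carbon that bears the methoxy group and the former H2, and C2 is a methylene end. H2 leaves C2 and arrives at C8: H2-C2 breaks and H2-C8 forms. C2-C9 and C3-C1 each rise to a double bond, while C9-C3 and C1-C8 each drop to a single bond.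

The forecaster pictured H2 passing roughly midway between C2 and C8. The forecaster reasoned that the barrier would come from two demands: the chain would have to fold, and H2 would be only partly bonded at the saddle point. The forecaster judged that the substituents would change this picture only slightly. The forecaster argued that the methoxy group on C8 would feed electron density into the diene of the reactant, and that this would be lost once C8 became tetrahedral. It reasoned that the fluorine on C9 would pass into a different alkene setting. The forecaster concluded that both effects would leave the product somewhat less stable than the reactant. It inferred that the saddle point should lean slightly toward the product; it expected the forming bond to C8 to be shorter than the breaking bond to C2. The forecaster thought this kind of hydrogen transfer nearly symmetric; it judged the transition state central.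

How far has H2 travelled at the saddle point? The optimised reactant has H2-C2 at 1.10 Å at the reactant end of the path, and the saddle point has H2-C2 at 1.47 Å at the transition state. The forecast of 1.42 Å for H2-C2 is 0.05 Å shorter than the calculated value and counts as a hit. What of the bond that H2 is making? On the product side the calculation has H2-C8 at 1.11 Å at the product end of the path, and at the saddle point it has H2-C8 at 1.42 Å at the transition state. For this second distance, the forecast of 1.38 Å for H2-C8 is 0.04 Å shorter than the calculated value and counts as a hit. How do the two distances at the saddle point compare? H2-C2 at the transition state, 1.47 Å, is longer than H2-C8, 1.42 Å.

A distance leaves open how much bonding is present, so that has to be asked next. Charges are IAO charges and bond orders are Wiberg bond orders in the IAO basis, at B3LYP-D3(BJ)/def2-SVP. For the two bonds to the moving atom, the saddle point has a bond order of 0.47 for H2-C8 at the transition state and a bond order of 0.43 for H2-C2. What of the carbon chain? There the calculation has a bond order of 1.37 for C2-C9 and a bond order of 1.48 for C3-C1. Beside them stand a bond order of 1.39 for C9-C3 and a bond order of 1.29 for C1-C8.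

How far has each bond to H2 come on its way? H2-C8 stands at 50% of its change in bond order, and H2-C2 stands at 55% of its change in bond order. On average the two forming and breaking bonds stand at 53% of their change in bond order. Now the look of the saddle point: the blind forecast that the transition state would be central holds: this is a central transition state. H2-C2 and H2-C8 are about equally far along at the transition state. And along the whole path? Along the path the bonds change in one stage, and along the path H2-C2 and H2-C8 change together.

What happens to the charge on the atoms at the reacting sites? The moving atom has 0.15 e on H2 at the reactant end of the path and then 0.13 e on H2 at the transition state. The carbon it leaves has -0.41 e on C2 at the reactant end of the path and then -0.38 e on C2 at the transition state. The carbon it reaches has 0.06 e on C8 at the reactant end of the path and then -0.01 e on C8 at the transition state.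

All of that describes structure, and the cost of the step is still open. Energies are given in free energy (low modes after Grimme, 1 M) at ωB97M-V/def2-TZVP//B3LYP-D3(BJ)/def2-SVP in the gas phase and a barrier is counted from the minimum at the reactant end of the path, unless something else is named. How do the two ends of the step compare? The calculation assigns the step a 7.7 kcal/mol reaction energy at ωB97M-V/def2-TZVP//B3LYP-D3(BJ)/def2-SVP in the gas phase, in free energy (low modes after Grimme, 1 M), between the minima at the two ends of the path. Does a surrounding medium move the climb? Taking acetonitrile, the barrier, counted from the reactant at its lowest located minimum, moves by 0.4 kcal/mol on the way from the gas phase into the SMD (solvation model based on density) continuum model of acetonitrile, at B3LYP-D3(BJ)/def2-SVP, in electronic energy: the two values count as about the same. With toluene in its place, the barrier, counted from the reactant at its lowest located minimum, moves by 0.1 kcal/mol on the way from the gas phase into the SMD (solvation model based on density) continuum model of toluene, at B3LYP-D3(BJ)/def2-SVP, in electronic energy: the two values count as about the same.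

That leaves the height of the climb itself, and the question of how much it depends on the choice of functional. On the geometries optimised at B3LYP-D3(BJ)/def2-SVP, the saddle point's and those of the minima on both sides, the barrier in free energy (low modes after Grimme, 1 M) above the minimum at the reactant end of the path in the gas phase comes to 36.8 kcal/mol at B3LYP-D3(BJ)/def2-SVP, 40.9 kcal/mol at M06-2X/def2-TZVP, 36.1 kcal/mol at PBE0-D3(BJ)/def2-TZVP, 40.0 kcal/mol at ωB97X-D/6-311+G(d,p) and 40.6 kcal/mol at ωB97M-V/def2-TZVP. The blind forecast of 37.0 kcal/mol for the barrier in free energy (low modes after Grimme, 1 M) above the minimum at the reactant end of the path at ωB97M-V/def2-TZVP//B3LYP-D3(BJ)/def2-SVP in the gas phase lies 3.6 kcal/mol under the calculated value.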